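Here is the reaction, and your task is to name, by their atom labels, the bonds that have to be made and broken: `O=[c:8]1[o:6][n:3][c:7](-[c:2]2ccc(-c3ccccc3F)nc2)[o:9]1>>O=[C:8]=[O:6].Fc1ccccc1-c1cc[c:2]([N:3]=[C:7]=[O:9])cn1`. As drawn, from left to right, this step is a loss of carbon dioxide from a dioxazolone to an isocyanate (the Lossen type). What is new on the product side? One bond, C2-N3. What is gone? Three bonds: C2-C7, N3-O6 and C8-O9.

What do you start from? A single molecule built around a five-membered ring of two carbons, two oxygens and one nitrogen. Read the ring by its labels: C8 is bonded to O6 and O9 and also carries a carbonyl oxygen outside the ring, O6 is bonded to N3, and C7 stands between N3 and O9.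

What sits on C7? A pyridine ring, attached through its carbon C2. Where is the ring nitrogen of that pyridine? One atom away from C2. The carbon on the far side of that nitrogen carries a phenyl ring, and this phenyl ring has a fluorine on the carbon next to the bond between the two rings.

What do you have at the end? Two separate molecules. One is carbon dioxide, made of C8, O6 and the carbonyl oxygen, and O6-C8 rises to a double bond. The other is the isocyanate, with the chain C2, N3, C7, O9, and C7-O9 rises to a double bond. Which atom changes its partner? C2 passes from C7 to N3, and it takes the pyridine ring with it.

A reaction energy is the difference between the separate, relaxed molecules of the two sides; both levels are run on one set of geometries, from B3LYP-D3(BJ)/def2-SVP; all energies are electronic energies in the gas phase. From B3LYP-D3(BJ)/def2-SVP to ωB97M-V/def2-TZVP this step's reaction energy goes from -41.6 kcal/mol to -38.2 kcal/mol, a shift of +3.4 kcal/mol. Over 256 counted steps of this class, shifts run from +2.8 kcal/mol to +3.5 kcal/mol in eight cases of ten, with a median of +3.1 kcal/mol; this step is among those counted and lies inside that span. Given a further step of the class, the reaction energy at ωB97M-V/def2-TZVP is estimated as the one at B3LYP-D3(BJ)/def2-SVP plus 3.1 kcal/mol, give or take 0.4 kcal/mol, as far as that span reaches from the median; the margin is on the shift between the two levels alone, not on how accurate either level is. This step by the rule: -41.6 kcal/mol plus 3.1 kcal/mol comes to -38.5 kcal/mol; at ωB97M-V/def2-TZVP the calculation gives -38.2 kcal/mol, 0.3 kcal/mol away, inside the margin.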